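What sits on and next to the reacting atoms? The step as drawn is `CO/[C:5]([C:7](C)=[O:8])=[C:1](\C)[CH3:2]>>CO/[C:5](=[C:7](\C)[OH:8])[C:1](C)=[CH2:2]`.

The step drawn here, read from left to right, is a [1,5] sigmatropic shift of hydrogen from a methyl group, cis to the carbonyl group, to the oxygen of an enone or enal, giving a dienol.

In the reactant, C1 carries two methyl groups: C2 is the carbon of one of them, and H2 is one of its hydrogens. C1 is double-bonded to C5, which bears a methoxy group and the carbonyl carbon C7. C7 carries a further methyl group and the carbonyl oxygen O8.

Which bonds change? H2 passes from C2 to O8: the H2-C2 bond breaks and the H2-O8 bond forms. C2-C1 rises to a double bond, C1-C5 drops to a single bond, C5-C7 rises to a double bond, and C7-O8 drops to a single bond.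

What does the product carry at these atoms? C2 is a methylene end on C1, and O8 is the oxygen of a hydroxyl group on C7.

A barrier is counted from the reactant at its lowest located minimum; every barrier here is an electronic energy at B3LYP-D3(BJ)/def2-SVP; no structure was relaxed in a solvent model: each such model acts on the gas-phase geometries as they are.

For this step the calculation gives a barrier of 28.5 kcal/mol in the gas phase and of 29.8 kcal/mol in a conductor-like polarizable continuum model of acetonitrile: a change of +1.3 kcal/mol.

Across the 169 steps counted in this class, this change of medium moves the barrier by +1.1 kcal/mol in the median; +0.7 kcal/mol to +1.5 kcal/mol covers eight of ten steps; this step is one of the counted; it lies within that span.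

If a further step of this class is in question, add 1.1 kcal/mol to the value in the gas phase, and the result estimates that step's barrier in the conductor-like model of acetonitrile, the margin being 0.4 kcal/mol, the farthest that the span runs from its median; that margin is on the change of medium alone.

Carried out on this step, the rule gives 28.5 kcal/mol plus 1.1 kcal/mol, that is 29.6 kcal/mol; in the conductor-like model of acetonitrile the calculation finds 29.8 kcal/mol; the gap, 0.2 kcal/mol, lies inside the margin; with nothing added the gap would be 1.3 kcal/mol.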